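`O=[S:4]1(=O)[CH2:2][CH:7]=[CH:1][C@@H:5]1C1CCC1>>O=[S:4]=O.C1CC(/[CH:5]=[CH:1]\[CH:7]=[CH2:2])C1`

`O=[S:4]1(=O)[CH2:2][CH:7]=[CH:1][C@@H:5]1c1cccc(F)c1>>O=[S:4]=O.Fc1cccc(/[CH:5]=[CH:1]\[CH:7]=[CH2:2])c1`

The two reactions drawn here belong to one class: read from left to right, each is a cheletropic loss of sulfur dioxide from a 3-sulfolene to a diene.

One group alone separates the cyclobutyl member from the 3-fluorophenyl member: C5 carries a cyclobutyl ring in the one and a 3-fluorophenyl ring in the other, and the rest of the two drawings is identical. Each reactant holds a five-membered ring of one sulfur and four carbons. Around that ring the atoms run S4, C2, C7, C1, C5 and back to S4. S4 bears two oxygen atoms, C2 is a methylene carbon, C7 and C1 share the ring's double bond, and C5 is a stereocentre with one hydrogen beside the varied group. In both members two bonds break, C2-S4 and C5-S4, and the ring opens. Along the carbon chain, C2-C7 rises to a double bond, C1-C5 rises to a double bond, and C7-C1 drops to a single bond. The varied group is bonded directly to C5, one of the two carbons whose bond to S4 breaks. The products are sulfur dioxide, which holds S4 and its two oxygen atoms, and an open-chain diene running C5, C1, C7, C2, with the varied group on C5 and a methylene end at C2.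

The geometries come from the gas phase for both media; the kind of energy and the level stay the same throughout: electronic energy, at B3LYP-D3(BJ)/def2-SVP; the two barriers have the same kind of zero: the reactant at its lowest located minimum; two barriers that lie 1.0 kcal/mol or less apart count as too close to call.

In the gas phase, the cyclobutyl member has a barrier of 22.9 kcal/mol and the 3-fluorophenyl member one of 19.2 kcal/mol: the two lie 3.7 kcal/mol apart, and the 3-fluorophenyl member has the lower barrier.

The barriers in a conductor-like polarizable continuum model of toluene are 23.6 kcal/mol for the cyclobutyl member and 20.1 kcal/mol for the 3-fluorophenyl member; the gap is 3.5 kcal/mol, and the lower barrier is the 3-fluorophenyl member's.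

The barriers move by +0.7 kcal/mol for the cyclobutyl member and by +0.9 kcal/mol for the 3-fluorophenyl member between the gas phase and the conductor-like model of toluene; taken as the 3-fluorophenyl member's barrier less the cyclobutyl member's, the gap is -3.7 kcal/mol in the gas phase and -3.5 kcal/mol in the conductor-like model of toluene, a move of 0.2 kcal/mol.

Taking the counted pairs of the class together, 438 pairs of 294 reactions, the median size of a barrier's move is 0.6 kcal/mol, that of a gap's move 0.3 kcal/mol; 0.7 kcal/mol or less is the move of eight gaps in ten; of the 266 pairs with a called gap in the gas phase the order is the same in the conductor-like model of toluene for 238, the other way round for none and too close to call for 28; the class's count takes in this pair too.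

Where a further pair of the class comes in, the estimate of the gap in the conductor-like model of toluene is the gap in the gas phase, to within 0.7 kcal/mol in eight cases of ten; a single barrier is another matter: its median move, 0.6 kcal/mol, is at least twice the gap's, 0.3 kcal/mol; these numbers leave aside how near the continuum model comes to the truth.

Here the gap moves by 0.2 kcal/mol, which is within the allowance of 0.7 kcal/mol; the 3-fluorophenyl member has the lower barrier in the gas phase and in the conductor-like model of toluene alike: the order holds.

How often such an estimate holds was counted on some computed cases of the class; for further cases it may hold less often.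

Outside that comparison, on the same geometries, the more reliable ωB97M-V/def2-TZVP gives gas-phase barriers of 37.3 kcal/mol for the cyclobutyl member and 34.7 kcal/mol for the 3-fluorophenyl member.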